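In `C[C:9](=O)[C@:7]1(C)[CH:6]=[CH:4][C:8](C=O)=[CH:5]1>>C[C:9](=O)[C@H:6]1[C:7](C)=[CH:5][C:8](C=O)=[CH:4]1`, the bond C9-C6 has to form and the bond C9-C7 has to break. As drawn, from left to right, this step is a [1,5]-sigmatropic shift of an acyl group around a cyclopentadiene ring. In the reactant C7 carries the acyl group, attached through C9, beside a methyl group, and C6 is a ring carbon with one hydrogen. In the product C6 carries the acyl group and keeps its hydrogen, C7 keeps the methyl group, and C8 bears the formyl group on both sides. Around the ring, C7-C5 rises to a double bond and C4-C8 rises to a double bond, while C6-C4 drops to a single bond and C8-C5 drops to a single bond.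

The saddle point between these two structures can be quoted as several numbers. How high is it in bare electronic energy? Where does it stand once vibrational terms enter, and what do the treatment of low modes and the standard state do to it? What do other levels give on the same geometries?

What follows is electronic energy at ωB97M-V/def2-TZVP on geometries from B3LYP-D3(BJ)/def2-SVP in the gas phase wherever nothing else is named, with each barrier counted from the reactant at its lowest located minimum. Starting from the bare electronic energy, the step has a barrier in electronic energy above the reactant at its lowest located minimum at ωB97M-V/def2-TZVP//B3LYP-D3(BJ)/def2-SVP in the gas phase that comes to 21.9 kcal/mol. Next comes a barrier in electronic energy with zero-point energy above the reactant at its lowest located minimum at ωB97M-V/def2-TZVP//B3LYP-D3(BJ)/def2-SVP in the gas phase that comes to 21.0 kcal/mol. Enthalpy is the following rung of the ladder, with a barrier in enthalpy above the reactant at its lowest located minimum at ωB97M-V/def2-TZVP//B3LYP-D3(BJ)/def2-SVP in the gas phase that comes to 20.8 kcal/mol. The free energy stands at a barrier in free energy (harmonic, 1 atm) above the reactant at its lowest located minimum at ωB97M-V/def2-TZVP//B3LYP-D3(BJ)/def2-SVP in the gas phase that comes to 21.8 kcal/mol. The treatment of low modes enters next, with a barrier in free energy (low modes after Grimme, 1 atm) above the reactant at its lowest located minimum at ωB97M-V/def2-TZVP//B3LYP-D3(BJ)/def2-SVP in the gas phase that comes to 21.4 kcal/mol.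

The standard state of a free energy for a dissolved species fixes the concentration, as against a gas pressure, to which each species is referred. On the concentration standard state, the harmonic treatment has a barrier in free energy (harmonic, 1 M) above the reactant at its lowest located minimum at ωB97M-V/def2-TZVP//B3LYP-D3(BJ)/def2-SVP in the gas phase that comes to 21.8 kcal/mol. The low-mode treatment on that standard state has a barrier in free energy (low modes after Grimme, 1 M) above the reactant at its lowest located minimum at ωB97M-V/def2-TZVP//B3LYP-D3(BJ)/def2-SVP in the gas phase that comes to 21.4 kcal/mol.

The passage between kinds of energy can also be read at the level of the geometries. Read there, going from electronic energy to electronic energy with zero-point energy at B3LYP-D3(BJ)/def2-SVP in the gas phase moves the barrier, counted from the reactant at its lowest located minimum, by 0.9 kcal/mol, which counts as about the same. Here, going from electronic energy to enthalpy at B3LYP-D3(BJ)/def2-SVP in the gas phase lowers the barrier, counted from the reactant at its lowest located minimum, by 1.1 kcal/mol. Next, going from electronic energy to free energy (harmonic, 1 atm) at B3LYP-D3(BJ)/def2-SVP in the gas phase moves the barrier, counted from the reactant at its lowest located minimum, by 0.1 kcal/mol, which counts as about the same. Finally, going from electronic energy to free energy (low modes after Grimme, 1 atm) at B3LYP-D3(BJ)/def2-SVP in the gas phase moves the barrier, counted from the reactant at its lowest located minimum, by 0.5 kcal/mol, which counts as about the same.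

The geometries now stay fixed and the level of the energy changes. On the geometries optimised at B3LYP-D3(BJ)/def2-SVP, the saddle point's and those of the minima on both sides, the barrier in electronic energy above the reactant at its lowest located minimum in the gas phase comes to 18.7 kcal/mol at B3LYP-D3(BJ)/def2-SVP, 18.9 kcal/mol at B3LYP-D3(BJ)/6-31G(d), 17.4 kcal/mol at PBE0-D3(BJ)/def2-SVP, 17.7 kcal/mol at PBE0-D3(BJ)/def2-TZVP and 21.9 kcal/mol at ωB97M-V/def2-TZVP. Taken one comparison at a time, going from B3LYP-D3(BJ)/def2-SVP to B3LYP-D3(BJ)/6-31G(d)//B3LYP-D3(BJ)/def2-SVP, in electronic energy in the gas phase, moves the barrier, counted from the reactant at its lowest located minimum, by 0.2 kcal/mol, which counts as about the same. In the second comparison, going from B3LYP-D3(BJ)/def2-SVP to PBE0-D3(BJ)/def2-SVP//B3LYP-D3(BJ)/def2-SVP, in electronic energy in the gas phase, lowers the barrier, counted from the reactant at its lowest located minimum, by 1.3 kcal/mol. In the third comparison, going from B3LYP-D3(BJ)/def2-SVP to PBE0-D3(BJ)/def2-TZVP//B3LYP-D3(BJ)/def2-SVP, in electronic energy in the gas phase, moves the barrier, counted from the reactant at its lowest located minimum, by 1.0 kcal/mol, which counts as about the same.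

The path ends with a reaction energy in electronic energy between the minima at the two ends of the path at B3LYP-D3(BJ)/def2-SVP in the gas phase that comes to -1.1 kcal/mol. The step closes with a reaction energy in electronic energy between the minima at the two ends of the path at ωB97M-V/def2-TZVP//B3LYP-D3(BJ)/def2-SVP in the gas phase that comes to -0.4 kcal/mol.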